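The step as drawn is `c1c(ccc(c1Cl)Cl)-c1c(Cl)[c:4](nc(N)n1)[O-:9].C[CH2:3][Br:8]>>C[CH2:3][O:9][c:4]1c(c(-c2cc(c(cc2)Cl)Cl)nc(n1)N)Cl.[Br-:8]`. In the substrate, O9 carries the formal negative charge and sits on the ring carbon C4. One ring neighbour of C4 is a nitrogen, and the other is a carbon bearing chlorine. Further round the ring stand an amino group and a dichlorophenyl group. In the bromoethane, C3 is a methylene carbon bonded to a methyl group and to Br8.

Between the two sides, O9-C3 forms and C3-Br8 breaks. The step is a displacement of halide from an alkyl halide by an aryloxide.

How high is the barrier of this step, and is there one number for it? What becomes of the number when the kind of energy changes? What becomes of it when the count begins somewhere else?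

Here the measure is gas-phase electronic energy, from the separate molecules, where nothing else is named. The origin of both geometries and energies is OrbMol v2, a neural network potential. The saddle point carries a 5.7 kcal/mol barrier, in electronic energy, above the separated molecules. The barrier rests on a single initial conformer.

What does this figure become in free energy? The treatment of low modes after Grimme gives each vibration an entropy between that of a harmonic oscillator and that of a free rotor, closer to the rotor the softer the vibration, while zero-point energy and enthalpy stay harmonic. Free energy (1 atm, 298 K, low modes after Grimme) in place of electronic energy raises the barrier from the isolated molecules by 12.9 kcal/mol. That places the step at an 18.6 kcal/mol barrier, in free energy, above the separate molecules.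

What if the two molecules are taken as one bound pair when the count begins? The saddle point then carries a 17.2 kcal/mol barrier, in electronic energy, above the complex of the two partners. Counting from the complex of both partners instead of the separated molecules puts 11.5 kcal/mol on the electronic barrier. In free energy, the same saddle point carries an 18.0 kcal/mol barrier, in free energy, above the complex of both partners. The potential approximates ωB97M-V with def2-TZVPD.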